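`C[Si](C)(C)O[C@H:3]([O:9][CH:5]=[CH2:7])[CH:8]=[CH2:2]`

A: Start at C3 in `C[Si](C)(C)O[C@H:3]([O:9][CH:5]=[CH2:7])[CH:8]=[CH2:2]>>C[Si](C)(C)O/[CH:3]=[CH:8]\[CH2:2][CH2:7][CH:5]=[O:9]`. As drawn it carries a hydrogen, a trimethylsilyloxy group, the ether oxygen O9 and the vinyl carbon C8.

B: So C3 holds two oxygens and is a stereocentre. What hangs on O9?

A: A vinyl group joined through C5, with C7 as its methylene end. The vinyl group on C3 has C2 as its methylene end. The reactant is thus an open chain, C2, C8, C3, O9, C5, C7, with a carbon-carbon double bond at each end of it.

B: Which bonds does the product side demand?

A: The two methylene ends are joined: C7-C2 forms. O9-C3 breaks, and the chain is cut at C3. C5-O9 rises to a double bond, and C5 is now an aldehyde carbon. C3-C8 rises to a double bond as well, while C7-C5 and C8-C2 each drop to a single bond.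

B: What does that leave?

A: It leaves `C[Si](C)(C)O/[CH:3]=[CH:8]\[CH2:2][CH2:7][CH:5]=[O:9]`. The aldehyde sits at one end, and the trimethylsilyloxy group, still on C3, sits on a carbon-carbon double bond at the other. C2 and C7 are the two methylene groups between them. As drawn, the oxygen on C3 and the carbon C2 stand on the same side of that double bond, and C3 is no stereocentre in the product.

B: What shape do the reacting atoms take on the way there?

A: At the saddle point they form a ring of six atoms, in the shape of a boat.

B: How high is the barrier for this step?

A: Each number in a solvent rests on single points at the gas-phase geometries, in electronic energy at B3LYP-D3(BJ)/def2-SVP, and is set against the gas phase; the barrier is counted from the minimum at the reactant end of the path; up to 0.5 kcal/mol counts as about the same. The calculation finds a barrier of 23.1 kcal/mol in the gas phase.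

B: The conductor-like model lowers the barrier by 1.0 kcal/mol in acetonitrile and lowers it by 0.5 kcal/mol in toluene: the second counts as about the same as in the gas phase.

A: SMD lowers the barrier by 0.7 kcal/mol in acetonitrile and lowers it by 0.4 kcal/mol in toluene: the second counts as about the same as in the gas phase.

B: Which of the two continuum models is used, the conductor-like one or SMD, moves the barrier by no more than 0.5 kcal/mol for either solvent.

A: By charge is meant the IAO charge. The labelled atoms are C2, C3, C5, C7, C8 and O9, the atoms of the chain, and the bonds changing at them are C7-C2, which forms, O9-C3, which breaks, C5-O9 and C3-C8, which rise to double bonds, and C7-C5 and C8-C2, which drop to single bonds.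

B: At the transition state the labelled atoms bear 0.11 e more charge, signs aside, than at the reactant end of the path. Take 100 steps computed alike whose labelled atoms bear over 0.10 e more charge, signs aside, at the transition state: acetonitrile in the conductor-like model lowers the barrier in 64 of them, leaves it about the same in 20 and raises it in 16; this step is among the 64 with the lower barrier; in SMD acetonitrile lowers this step's barrier.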